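How far along its path does the saddle point of the step `[CH3:4][OH:9].Fc1cccc(C[CH:7]=[O:6])c1>>[CH2:4]=[O:9].Fc1cccc(C[CH2:7][OH:6])c1` lie, and where does that stand among the steps of its class?

The bonds to be made are H4-C7 and H9-O6, and the bonds to be broken are H4-C4 and O9-H9. The step drawn here, read from left to right, is an uncatalysed transfer of two hydrogens from an alcohol to a carbonyl group.

The alcohol is methanol, `[CH3:4][OH:9]`. Its carbon C4 carries three hydrogens, H4 among them, and is joined to O9, and O9 carries H9. The carbonyl compound is an aldehyde, `Fc1cccc(C[CH:7]=[O:6])c1`. Its carbon C7 is double-bonded to O6 and carries one hydrogen and a methylene group. That methylene group links C7 to a benzene ring. The benzene ring has six carbons and bears two substituents, the methylene group and a fluorine atom, with one ring carbon between them, a meta relation. O6 carries nothing beyond its bond to C7 as drawn, and O9 carries nothing beyond C4 and H9.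

Now the account of the step. H4 moves from carbon to carbon: H4-C4 breaks and H4-C7 forms. H9 moves from oxygen to oxygen: O9-H9 breaks and H9-O6 forms. Two bonds form and two break, and the reacting atoms are C4, O9, C7 and O6 with the two hydrogens H4 and the former H9.

On the side of the alcohol, C4 keeps two hydrogens and C4-O9 rises to a double bond. The molecule that results is formaldehyde, `[CH2:4]=[O:9]`. On the side of the aldehyde, C7-O6 drops to a single bond. C7 then carries two hydrogens, the former H4 and its own, besides the methylene group, and O6 carries the former H9. The molecule that results is a primary alcohol, `[OH:6][CH2:7]Cc1cccc(F)c1`, with a chain of two carbons between the hydroxyl oxygen O6 and the ring. The fluorine atom and the ring stay as they are drawn on both sides of the arrow, and the methylene group stays between the ring and C7.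

A bond's progress is the share made of its change in Wiberg bond order from end to end of the path; the energies, electronic, in the gas phase, at B3LYP-D3(BJ)/def2-SVP, count from the complex of the two partners. The step has a barrier of 34.2 kcal/mol and a reaction energy of +9.5 kcal/mol. At the saddle point H4-C7 measures 1.34 Å (bond order 0.46), H9-O6 measures 1.17 Å (bond order 0.45), H4-C4 measures 1.35 Å (bond order 0.47) and O9-H9 measures 1.21 Å (bond order 0.42). On the mean the four forming and breaking bonds have come 51% of their way at the saddle point; the 40 steps of its class computed alike show a median of 51%, eight of ten between 47% and 54%: this step lies inside that span. Up to a reaction energy of +5.8 kcal/mol, their median, these steps make up the less uphill half, with saddle points at a median of 50%; the other half at 53%: in this class the bonds have come less far at the saddle points of the less uphill steps; this step is of the more uphill half. Beside two other classes computed alike, from the most downhill on, each with its median reaction energy and the median of how far the bonds have come at its saddle points: 229 steps of the kind a diimide reduction of an alkene: -71.4 kcal/mol, 21%; 148 steps of the kind a transfer of two hydrogens from an amine borane to a carbonyl group: -16.1 kcal/mol, 38%; this step's own class, 40 steps: +5.8 kcal/mol, 51%. Eight of ten or more of the steps of this step's class keep within 4 points of its median; allow for as much on a next step of the class; less far the less uphill that next step is.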